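The question is what happens to the bonds in the step `Cl[C:4]#[N+:7][N-:8]c1ccccc1.Fc1cccc([C:6]#[CH:2])c1>>Fc1cccc(-[c:6]2[c:4](Cl)[n:7][n:8](-c3ccccc3)[cH:2]2)c1`, what its transition state looks like and how high its barrier is.

C4 carries a chlorine atom and is drawn with a triple bond to N7, which bears the formal positive charge. N8 bears the formal negative charge and a phenyl ring. In the other molecule, C6 carries a fluorophenyl ring and C2 carries a hydrogen atom, and these two carbon atoms are joined by a triple bond. The step drawn here, read from left to right, is a 1,3-dipolar cycloaddition of a nitrile imine to an alkyne. Partner A is `Cl[C:4]#[N+:7][N-:8]c1ccccc1`, which bears C4, N7 and N8, and partner B is `[CH:2]#[C:6]c1cccc(F)c1`, which bears C2 and C6. Two bonds form, C4-C6 and N8-C2. The drawn product holds a five-membered ring with two adjacent nitrogen atoms, and the chlorine and the fluorophenyl ring stand on neighbouring ring carbons.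

From these structures one would expect the chlorine on C4 to make that end of partner A more electrophilic. The forecaster reasoned that the fluorophenyl ring should hold the charge developing on C6. The forecaster expected C4-C6 to be the leading bond at the transition state. The forecaster thought that the phenyl ring on N8 would stabilise that end and leave N8-C2 lagging. The forecaster pictured a shorter forming distance for C4-C6 than for N8-C2. The forecaster judged that the chlorine would sharpen the frontier gap and lower the barrier somewhat.

Next comes the saddle point itself. The path runs in one stage, and the reacting atoms form a ring of five atoms there. The optimised structure has a single imaginary frequency of 280i cm-1 and lengths of 2.38 Å for C4-C6 and 2.42 Å for N8-C2 at the transition state. The forecast of 2.22 Å for C4-C6 is 0.16 Å shorter than the calculated value. For the nitrogen-carbon distance, the forecast of 2.50 Å for N8-C2 is 0.08 Å longer than the calculated value and counts as a hit. The two new bonds finish with a C4-C6 distance of 1.43 Å at the product end of the path and an N8-C2 distance of 1.36 Å.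

The next measure is bond order, and the bond orders are of Wiberg's kind, in the IAO basis and the charges are IAO charges, at B3LYP-D3(BJ)/def2-SVP. The bond order of C4-C6 at the transition state, 0.19, and that of N8-C2, 0.17, are about the same. On average the two forming bonds stand at 14% of their change in bond order at the transition state. The blind forecast that C4-C6 would be further along than N8-C2 at the transition state does not hold: C4-C6 and N8-C2 are about equally far along at the transition state. Among the bonds drawn in the two partners, the saddle point has a C6-C2 bond order of 2.61 at the transition state, a C4-N7 bond order of 2.00 and an N7-N8 bond order of 1.42. The saddle point is early. Which partner gives electrons at this point? The calculation assigns a net charge of 0.02 e on partner A at the transition state and a net charge of -0.02 e on partner B at the transition state.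

What remains is the energy. Barriers are counted from the complex of the two partners; unless something else is named they are given in electronic energy, in the gas phase, at ωB97M-V/def2-TZVP//B3LYP-D3(BJ)/def2-SVP. How high is the step? The calculation gives a barrier of 8.6 kcal/mol in electronic energy above the complex of the two partners at ωB97M-V/def2-TZVP//B3LYP-D3(BJ)/def2-SVP in the gas phase. The blind forecast of 12.5 kcal/mol for the barrier in electronic energy above the complex of the two partners at ωB97M-V/def2-TZVP//B3LYP-D3(BJ)/def2-SVP in the gas phase lies 3.9 kcal/mol over the calculated value. Where does the step end? The path closes with a -112.9 kcal/mol reaction energy in electronic energy between the minima at the two ends of the path at ωB97M-V/def2-TZVP//B3LYP-D3(BJ)/def2-SVP in the gas phase.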